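The question is how high the barrier of this step is and how its number depends on the kind of energy, the level of theory and the medium.

The first molecule, `C/[CH:7]=[CH:1]/[CH:3]=[O:9]`, has a methyl group on C7, which is doubly bonded to C1; next to C1 stands C3, the carbonyl carbon, double-bonded to O9. The second, `CS/[CH:2]=[CH:4]/C`, has a sulfur bearing a methyl group on C2 and a methyl group on C4. The product is `CS[C@@H:2]1[O:9][CH:3]=[CH:1][C@@H:7](C)[C@H:4]1C`. C7-C4 forms and O9-C2 forms, so a six-membered ring closes. C7-C1 drops to a single bond, C3-O9 drops to a single bond, C4-C2 drops to a single bond, and C1-C3 rises to a double bond. As drawn, from left to right, this step is a hetero-Diels-Alder reaction of a heterodiene with an alkene. The group on the alkene carbon without the donor sits under the heterodiene's two inner atoms, and the donor group on the alkene points away from them.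

The forecaster reasoned that the sulfur on C2 would push electron density onto C4, with C7 as the electrophilic carbon opposite it. The forecaster thought this polarization should lower the barrier. The methyl groups on C7 and C4 were expected to work against this. For the overall energy, the forecaster reasoned that trading two pi bonds for two sigma bonds and a ring should release energy. The forecaster argued that the lost conjugation of the starting carbonyl compound and the neighbouring methyl groups should take back part of that gain, while the enol ether should keep some conjugation.

Now to the calculation: here the level is ωB97M-V/def2-TZVP//B3LYP-D3(BJ)/def2-SVP in the gas phase, energies are told in electronic energy and a barrier is measured from the separated molecules, save where something else is named. The calculation gives a barrier that comes to 20.4 kcal/mol in electronic energy above the separated molecules at ωB97M-V/def2-TZVP//B3LYP-D3(BJ)/def2-SVP in the gas phase. The blind forecast of 23.0 kcal/mol for the barrier in electronic energy above the separated molecules at ωB97M-V/def2-TZVP//B3LYP-D3(BJ)/def2-SVP in the gas phase was 2.6 kcal/mol too high.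

The zero-point correction comes first, with a barrier that comes to 22.5 kcal/mol in electronic energy with zero-point energy above the separated molecules at ωB97M-V/def2-TZVP//B3LYP-D3(BJ)/def2-SVP in the gas phase. The enthalpy of activation is the heat content of the saddle point minus that of the separated molecules, with vibrational, rotational and translational energy included. For this quantity the step has a barrier that comes to 21.4 kcal/mol in enthalpy above the separated molecules at ωB97M-V/def2-TZVP//B3LYP-D3(BJ)/def2-SVP in the gas phase. The barrier, counted from the separated molecules, moves by 1.0 kcal/mol when enthalpy takes the place of electronic energy at B3LYP-D3(BJ)/def2-SVP in the gas phase: the two values count as about the same. The next kind of energy yields a barrier that comes to 36.4 kcal/mol in free energy (harmonic, 1 atm) above the separated molecules at ωB97M-V/def2-TZVP//B3LYP-D3(BJ)/def2-SVP in the gas phase. The barrier, counted from the separated molecules, rises by 16.0 kcal/mol when free energy (harmonic, 1 atm) takes the place of electronic energy at B3LYP-D3(BJ)/def2-SVP in the gas phase. The treatment of the low modes enters with a barrier that comes to 36.5 kcal/mol in free energy (low modes after Grimme, 1 atm) above the separated molecules at ωB97M-V/def2-TZVP//B3LYP-D3(BJ)/def2-SVP in the gas phase. A change of standard state brings a barrier that comes to 34.5 kcal/mol in free energy (harmonic, 1 M) above the separated molecules at ωB97M-V/def2-TZVP//B3LYP-D3(BJ)/def2-SVP in the gas phase. Both changes at once bring a barrier that comes to 34.6 kcal/mol in free energy (low modes after Grimme, 1 M) above the separated molecules at ωB97M-V/def2-TZVP//B3LYP-D3(BJ)/def2-SVP in the gas phase.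

The level of theory is the next question. Level after level on the same structures (the saddle point and the minima on both sides, from B3LYP-D3(BJ)/def2-SVP), the barrier in electronic energy above the separated molecules in the gas phase reads 13.2 kcal/mol at B3LYP-D3(BJ)/def2-SVP, 17.7 kcal/mol at B3LYP-D3(BJ)/def2-TZVP, 17.3 kcal/mol at M06-2X/6-31G(d), 21.5 kcal/mol at ωB97X-D/def2-TZVP and 20.4 kcal/mol at ωB97M-V/def2-TZVP. Against the geometry's own level, going from B3LYP-D3(BJ)/def2-SVP to B3LYP-D3(BJ)/def2-TZVP//B3LYP-D3(BJ)/def2-SVP, in electronic energy in the gas phase, raises the barrier, counted from the separated molecules, by 4.5 kcal/mol. In the same way, going from B3LYP-D3(BJ)/def2-SVP to M06-2X/6-31G(d)//B3LYP-D3(BJ)/def2-SVP, in electronic energy in the gas phase, raises the barrier, counted from the separated molecules, by 4.1 kcal/mol. Likewise, going from B3LYP-D3(BJ)/def2-SVP to ωB97X-D/def2-TZVP//B3LYP-D3(BJ)/def2-SVP, in electronic energy in the gas phase, raises the barrier, counted from the separated molecules, by 8.3 kcal/mol.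

The medium comes in now. Going from the gas phase to a conductor-like polarizable continuum model of toluene at B3LYP-D3(BJ)/def2-SVP, in electronic energy, raises the barrier, counted from the separated molecules, by 1.5 kcal/mol, and going from the gas phase to the SMD (solvation model based on density) continuum model of toluene at B3LYP-D3(BJ)/def2-SVP, in electronic energy, raises the barrier, counted from the separated molecules, by 2.6 kcal/mol. Going from the gas phase to a conductor-like polarizable continuum model of acetonitrile at B3LYP-D3(BJ)/def2-SVP, in electronic energy, raises the barrier, counted from the separated molecules, by 2.8 kcal/mol, and going from the gas phase to the SMD (solvation model based on density) continuum model of acetonitrile at B3LYP-D3(BJ)/def2-SVP, in electronic energy, raises the barrier, counted from the separated molecules, by 3.1 kcal/mol.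

What remains is where the step leads. The path ends with a -23.9 kcal/mol reaction energy in electronic energy between the minima at the two ends of the path at ωB97M-V/def2-TZVP//B3LYP-D3(BJ)/def2-SVP in the gas phase. The geometry's own level gives a -20.1 kcal/mol reaction energy in electronic energy between the minima at the two ends of the path at B3LYP-D3(BJ)/def2-SVP in the gas phase. The separated species show a -28.2 kcal/mol reaction energy in electronic energy between the separate, relaxed molecules of the two sides at ωB97M-V/def2-TZVP//B3LYP-D3(BJ)/def2-SVP in the gas phase. The blind forecast of -21.0 kcal/mol for the reaction energy in electronic energy between the separate, relaxed molecules of the two sides at ωB97M-V/def2-TZVP//B3LYP-D3(BJ)/def2-SVP in the gas phase was 7.2 kcal/mol too high.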